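I begin with what is drawn: `C(O)(C1=C(CS[C@@H]2[C@@H](C(=O)N21)NC(/C(c1nc(N)sc1)=N\O)=O)/C=C1\CCN(C[C:5]#[CH:1])C1=O)=O.C1CCC([N:2]=[N+:4]=[N-:8])CC1>>C1N(C[c:5]2[cH:1][n:8][n:4][n:2]2C2CCCCC2)C(=O)/C(=C/C2=C(C(O)=O)N3[C@@H]([C@@H](C3=O)NC(=O)/C(=N\O)c3csc(N)n3)SC2)C1`. I read the substrate. Its alkyne has C1 at the tip, carrying the one hydrogen. C5 is the inner alkyne carbon, and it carries a methylene group. That methylene sits on the nitrogen of a five-membered lactam. Beyond that lactam lie the fused rings with the carboxylic acid and the aminothiazole side chain. Now I read the azide. N2 carries the cyclohexyl ring, N4 is the central nitrogen, and N8 is the terminal one. In the product C1-N8 and C5-N2 are new bonds. A triazole ring there carries the cyclohexyl group on N2 and the methylene group on C5. As drawn, the step is a cycloaddition of an azide to a terminal alkyne that gives the 1,5-triazole.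

What would somebody expect from the drawing? The forecaster saw the drawings, the bonds that change, the method and what was asked, and no number. It reasoned that the alkyne would count as unactivated because a methylene group separated it from the lactam nitrogen. The forecaster thought the distant ring framework should have little direct electronic effect. It expected alkyne and azide to bend substantially. The azide should lose much of its linearity. The forecaster judged that distortion would be the main cost. It expected the cyclohexyl group beside the substituted alkyne carbon to add a small extra cost.

For the saddle point, the forecaster reasoned that N8 would be unhindered and would attack the unsubstituted C1. It expected C1-N8 to be the more advanced bond. The forecaster mistook N2 for the less nucleophilic end, though in an azide the substituted nitrogen is the more nucleophilic one. It argued that C5-N2 would join the two substituted centres under pressure between the cyclohexyl and methylene groups. That bond should therefore be the less advanced one, with the longer distance.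

Now I go to the calculation. The neural network potential OrbMol v2 yielded the energies and geometries. The potential approximates ωB97M-V/def2-TZVPD. A small network trained on like steps at the potential's target DFT level corrected geometries and energies alike. Gas-phase electronic energy is meant, measured from the complex of the two partners. I commit to the height of the step now. The computation returns an activation barrier of 29.2 kcal/mol. The blind forecast of 21.0 kcal/mol for the barrier was 8.2 kcal/mol too low. For the whole step I take a reaction energy of -68.9 kcal/mol from start to end of the path. Just one starting conformer and arrangement of the partners was followed.

Now the bonds. Bond orders (Wiberg) and charges were computed with GFN2-xTB. I look at the alkyne carbons in the saddle point, where I find a bond order of 2.57 for C1-C5 at the transition state. The azide gives a bond order of 1.47 for N2-N4 and a bond order of 2.08 for N4-N8. The new bonds carry a bond order of 0.29 for C1-N8 and a bond order of 0.27 for C5-N2. In the product I read C1-N8 measuring 1.36 Å at the path's end and C5-N2 measuring 1.35 Å in the path's last minimum.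

I come back to the saddle point for its distances. The optimised structure has a C1-N8 distance of 2.13 Å in the transition state. The forecast of 2.03 Å for C1-N8 lay 0.10 Å too short. The other new bond comes with C5-N2 of length 2.12 Å at the saddle. The forecast of 2.28 Å for C5-N2 lay 0.16 Å too long.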